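`[CH2:3]=[N+:1]=[N-:5].CN(Cc1ccccc1)[C:4]#[N:9]`

Start with the ring of five reacting atoms, C3, N1, N5, N9 and C4, in this reaction: `[CH2:3]=[N+:1]=[N-:5].CN(Cc1ccccc1)[C:4]#[N:9]>>CN(Cc1ccccc1)[C:4]1=[N:9][N:5]=[N:1][CH2:3]1`. The step drawn here, read from left to right, is a 1,3-dipolar cycloaddition of a diazo compound to a nitrile. Partner A is `[CH2:3]=[N+:1]=[N-:5]`, which bears N1, C3 and N5, and partner B is `CN([C:4]#[N:9])Cc1ccccc1`, which bears C4 and N9.

Now read the drawing with me. What has to form? Two bonds form: C3-C4 on one side of the ring and N5-N9 on the other. What happens to the bonds already there? C3-N1 drops to a single bond, and the triple bond C4-N9 becomes a double bond. N1-N5 is drawn double on both sides of the arrow. And what sits on the reacting atoms? C3 is a methylene end with two hydrogens, and C4 carries a nitrogen that bears a methyl group and a benzyl group.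

That leaves you with some open questions. How long are the new bonds at the transition state, how far has each come, and which partner gives electrons?

Bond orders are Wiberg bond orders in the IAO basis and charges are IAO charges, at B3LYP-D3(BJ)/def2-SVP. Take the lengths: the optimised structure has C3-C4 at 2.09 Å and N5-N9 at 2.33 Å at the transition state. And the bond orders? Here the bond order of C3-C4 at the transition state, 0.38, is larger than that of N5-N9, 0.25. Counted against the product end, C3-C4 has made 38% of its change in bond order at the transition state, and N5-N9 has made 22% of its change in bond order. What about the bonds drawn in the partners? The same structure has a bond order of 1.23 for C3-N1, a bond order of 2.38 for C4-N9 and a bond order of 2.40 for N1-N5.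

Where between reactant and product are you, then? The two forming bonds have made 30% of their change in bond order on average, and the transition state is early. Along the path the bonds change in one stage, with a synchronicity of 0.73 at the transition state.

Which way do the electrons go? Partner A has given up 0.19 e of charge at the transition state, and partner B has taken up 0.19 e of charge at the transition state.

Now for the energy. What follows is electronic energy at ωB97M-V/def2-TZVP on geometries from B3LYP-D3(BJ)/def2-SVP in the gas phase wherever nothing else is named, with each barrier counted from the complex of the two partners. What does it cost to bend each partner into shape? In the calculation, the electronic distortion energy of partner B at B3LYP-D3(BJ)/def2-SVP in the gas phase, 15.0 kcal/mol, is smaller than that of partner A, 18.2 kcal/mol. Set against that cost is an electronic interaction energy of -15.8 kcal/mol between the two distorted partners at the transition state at B3LYP-D3(BJ)/def2-SVP in the gas phase.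

How high is the barrier, then? The calculation gives a barrier in electronic energy above the complex of the two partners at ωB97M-V/def2-TZVP//B3LYP-D3(BJ)/def2-SVP in the gas phase that comes to 25.0 kcal/mol. And where does the step end? It ends with a -22.8 kcal/mol reaction energy in electronic energy between the minima at the two ends of the path at ωB97M-V/def2-TZVP//B3LYP-D3(BJ)/def2-SVP in the gas phase.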